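`COC[N+:3]([B-:2](C)(C)[CH2:8][CH:7]=[CH2:9])=[CH2:6]`

The ring in which the bonds change at the saddle point has six atoms, B2, C8, C7, C9, C6 and N3, and the step is drawn as `COC[N+:3]([B-:2](C)(C)[CH2:8][CH:7]=[CH2:9])=[CH2:6]>>COC[N:3]([B:2](C)C)[CH2:6][CH2:9][CH:7]=[CH2:8]`. As drawn, from left to right, this step is a transfer of the allyl group from boron to the imine carbon within the adduct of an allylborane with an imine, over a ring of six, giving an aminoborane. On the left, N3 carries a formal positive charge and B2 a formal negative charge, and these two atoms are bonded to each other. N3 also holds a methoxymethyl group and is doubly bonded to C6, a methylene end. B2 holds two methyl groups and, through C8, the allyl group, in which C7 is doubly bonded to C9. Reading across the arrow, C9-C6 forms and C8-B2 breaks. C7-C8 rises to a double bond, while C9-C7 and N3-C6 each drop to a single bond. On the right, the formal charges are gone, N3 and B2 are still bonded, and the allyl group stands on C6 through C9. The allyl group has therefore changed its point of attachment, from boron through one end to carbon through the other. In the calculation, the six atoms at the saddle point lie roughly as in the chair form of cyclohexane.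

How high is the barrier to this change, how much energy does the step release, and how far do these numbers differ from level to level? The saddle point and the minima on both sides were optimised at B3LYP-D3(BJ)/def2-SVP in gas phase, and each further level below is a single point on those geometries. Energies are given in electronic energy at B3LYP-D3(BJ)/def2-SVP in the gas phase, unless something else is named, and a barrier is counted from the reactant at its lowest located minimum. The calculation gives a barrier in electronic energy above the reactant at its lowest located minimum at B3LYP-D3(BJ)/def2-SVP in the gas phase that comes to 3.0 kcal/mol. For the step as a whole, the same structures carry a reaction energy of -29.6 kcal/mol in electronic energy between the separate, relaxed molecules of the two sides at B3LYP-D3(BJ)/def2-SVP in the gas phase.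

The first single point keeps the functional and changes the basis set. It yields a barrier in electronic energy above the reactant at its lowest located minimum at B3LYP-D3(BJ)/def2-TZVP//B3LYP-D3(BJ)/def2-SVP in the gas phase that comes to 4.0 kcal/mol. Beside that barrier stands a reaction energy of -28.6 kcal/mol in electronic energy between the separate, relaxed molecules of the two sides at B3LYP-D3(BJ)/def2-TZVP//B3LYP-D3(BJ)/def2-SVP in the gas phase.

The next single point leaves out the dispersion term and uses another basis set. It yields a barrier in electronic energy above the reactant at its lowest located minimum at B3LYP/6-31G(d)//B3LYP-D3(BJ)/def2-SVP in the gas phase that comes to 3.6 kcal/mol. For the two sides, there is a reaction energy of -31.9 kcal/mol in electronic energy between the separate, relaxed molecules of the two sides at B3LYP/6-31G(d)//B3LYP-D3(BJ)/def2-SVP in the gas phase. Set against B3LYP-D3(BJ)/def2-SVP, B3LYP/6-31G(d)//B3LYP-D3(BJ)/def2-SVP moves the barrier, counted from the reactant at its lowest located minimum, by 0.6 kcal/mol, which counts as about the same, both in electronic energy in the gas phase.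

The last single point keeps that basis set and changes the functional. Here the step has a barrier in electronic energy above the reactant at its lowest located minimum at M06-2X/6-31G(d)//B3LYP-D3(BJ)/def2-SVP in the gas phase that comes to 3.6 kcal/mol. Its two sides are separated by a reaction energy of -30.9 kcal/mol in electronic energy between the separate, relaxed molecules of the two sides at M06-2X/6-31G(d)//B3LYP-D3(BJ)/def2-SVP in the gas phase. Set against B3LYP-D3(BJ)/def2-SVP, M06-2X/6-31G(d)//B3LYP-D3(BJ)/def2-SVP moves the barrier, counted from the reactant at its lowest located minimum, by 0.6 kcal/mol, which counts as about the same, both in electronic energy in the gas phase.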